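In `C/[N:8]=[C:2](\C)[O:1][c:4]1ccc(C2CC2)cc1>>C[N:8]([C:2](C)=[O:1])[c:4]1ccc(C2CC2)cc1`, the bond C4-N8 forms. The bond C4-O1 breaks. The step drawn here, read from left to right, is a Chapman rearrangement. The reactant is a neutral aryl imidate with no formal charge on any atom. Its central carbon, C2, carries a methyl group, a double bond to N8 and a single bond to O1. Besides C2, N8 carries one methyl group, and neither N8 nor O1 bears a hydrogen. O1 links C2 to C4, a carbon of a six-membered benzene ring. That ring bears a cyclopropyl group on the carbon para to C4, and its other four ring positions hold hydrogen. C4 is the one atom that changes its partner: it loses O1 and gains N8, so the aryl group passes from oxygen to nitrogen within one molecule. C2 stays bonded to both O1 and N8 in the same step: O1-C2 rises to a double bond, and C2-N8 drops to a single bond. The methyl groups on C2 and N8 remain where they are drawn, and the cyclopropyl group stands outside the bonds that change. Both sides hold the same atoms, so the two molecules are isomers, and each has two rings as drawn, with none opened or closed. The product, `C[C:2](=[O:1])[N:8](C)[c:4]1ccc(C2CC2)cc1`, is a tertiary amide: N8 now bears C4, C2 and its methyl group, and O1 is the carbonyl oxygen on C2. On geometries from B3LYP-D3(BJ)/def2-SVP throughout: electronic energies in the gas phase, with barriers from the reactant at its lowest located minimum. The barrier of this step: 41.7 kcal/mol at B3LYP-D3(BJ)/def2-SVP; 41.4 kcal/mol at B3LYP-D3(BJ)/def2-TZVP; the move, -0.3 kcal/mol. Over 102 steps of the class, computed alike, that change has a median of -0.5 kcal/mol; its middle eight tenths run from -1.8 kcal/mol to +0.1 kcal/mol: this step lies inside that span. A small median move, -0.5 kcal/mol: on a next step of this class computed alike allow for 1.3 kcal/mol around the barrier at B3LYP-D3(BJ)/def2-SVP with the median added: so near the sum came to the barrier at B3LYP-D3(BJ)/def2-TZVP in eight of ten or more of these steps. Tried on this step: 41.2 kcal/mol expected, 41.4 kcal/mol found at B3LYP-D3(BJ)/def2-TZVP: off by 0.2 kcal/mol, inside the allowance.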